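`[H]/[O+]=[C-:2]\[O:3][C:9](C)(C)[CH:6](C)O>>O[CH:2]=[O:3].C[C:6](O)=[C:9](C)C`

Of the bond from the bridging oxygen to the carbon with two methyl groups, the carbon-hydrogen bond at the alcohol carbon, and the new bond from that hydrogen to the divalent carbon, which has come furthest at the transition state?

The reactant `[H]/[O+]=[C-:2]\[O:3][C:9](C)(C)[CH:6](C)O`, a hydroxycarbene, splits into formic acid `O[CH:2]=[O:3]` and the enol `C[C:6](O)=[C:9](C)C`. C2-H6 forms; C6-H6 breaks and C9-O3 breaks. For the enol and formic acid, where the path ends, the product molecules lie side by side in one complex.

Reactant end of the path, transition state, product end: in that order, the Wiberg orders (IAO basis, at B3LYP-D3(BJ)/def2-SVP) of the bonds that change: C2-H6 0.01, 0.27, 0.88; C6-H6 0.91, 0.62, 0.00; C9-O3 0.86, 0.34, 0.00; C2-O3 1.29, 1.65, 1.82; C6-C9 0.95, 1.18, 1.74. In addition, the bond from C2 to its hydroxyl oxygen, drawn double in the reactant, becomes single in formic acid; its Wiberg orders are not given here or counted in the sums below.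

C9-O3 is the link between the alkyl part and the oxygen of the carbene unit, C2-H6 the bond that puts the hydrogen of the alcohol carbon onto the carbene carbon; at the transition state C9-O3, which breaks, has gone through 60% of its change in bond order, the most among the bonds that form or break, and C2-H6, which forms, through 29%, the least.

A synchronicity of 1 would mean that the bonds that form or break (C2-H6, C6-H6 and C9-O3) have all gone through the same share of their change in bond order at the transition state; it is 0.76, and the bonds that only change their order are not counted in it.

In e, and once more in the order reactant end of the path, transition state, product end, the named atoms bear these IAO charges, at B3LYP-D3(BJ)/def2-SVP: C2 0.09, 0.20, 0.41; H6 0.15, 0.16, 0.13; C6 0.10, 0.06, 0.17; C9 0.23, 0.19, -0.03; O3 -0.31, -0.41, -0.44.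

O3 is the bridging oxygen, which becomes the carbonyl oxygen of formic acid, and on the way to the transition state O3 has become more negative by 0.10 e: the largest such shift among the named atoms. C2 is the carbene carbon, flanked by its hydroxyl oxygen and by O3, and among the named atoms C2 has become more positive by 0.11 e on the way to the transition state, more than any other.

Added up over the changing bonds that end at one atom, the Wiberg orders at the reactant end of the path, at the transition state and at the product end come to: O3 (C9-O3 and C2-O3): 2.15, 1.99, 1.82, at the transition state neither lowest nor highest by as much as 0.10; C2 (C2-H6 and C2-O3): 1.30, 1.92, 2.70, at the transition state neither lowest nor highest by as much as 0.10.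

For the hydrogen H6 to cross from C6 to C2 while the alkyl group departs from O3, the calculation finds a 32.3 kcal/mol barrier in electronic energy above the minimum at the reactant end of the path at ωB97M-V/def2-TZVP//B3LYP-D3(BJ)/def2-SVP in the gas phase.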